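The bonds to be made and broken are read from the drawn reaction, `Br[C:6](/[CH:3]=[CH:1]\[CH:8]=[CH2:5])=[CH:4]/[CH:11]=[CH2:10]>>Br[C:6]1=[CH:3]/[CH:1]=[CH:8]\[CH2:5][CH2:10]/[CH:11]=[CH:4]\1`. C5-C10 forms between the two methylene ends of the chain, and no bond breaks outright. Along the chain the double bonds move: C5-C8, C1-C3, C6-C4 and C11-C10 each drop to a single bond, while C8-C1, C3-C6 and C4-C11 each rise to a double bond. The product is a ring of eight carbon atoms, with the bromine still on C6. The step drawn here, read from left to right, is an 8 pi electrocyclic ring closure of an octatetraene. The barrier is counted from the lowest conformer of the tetraene; the reactant end of the computed path is a coiled form of the chain that lies above that conformer, so a height counted from that end is smaller and is not the barrier of the reaction.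

The saddle point and the minima on both sides were optimised at B3LYP-D3(BJ)/def2-SVP in the gas phase; every other level discussed here is a single point on those structures. The level is B3LYP-D3(BJ)/def2-SVP in the gas phase, the energies are given in electronic energy and a barrier is counted from the reactant at its lowest located minimum, unless something else is named. Three questions stay open at this saddle point. How far does the barrier differ from one level to the next? What does the dispersion term contribute to it? And how far does the reaction energy differ between these levels?

The shifts come before the barriers, and the first concerns the geometry's own level. At B3LYP-D3(BJ)/def2-SVP, in electronic energy, the D3(BJ) dispersion term lowers the barrier, counted from the reactant at its lowest located minimum, by 2.5 kcal/mol. Next, with the basis set kept, going from B3LYP-D3(BJ)/def2-SVP to ωB97X-D/def2-SVP//B3LYP-D3(BJ)/def2-SVP, in electronic energy in the gas phase, raises the barrier, counted from the reactant at its lowest located minimum, by 3.2 kcal/mol. Last comes a level that differs in its functional and in its basis set. Going from B3LYP-D3(BJ)/def2-SVP to M06-2X/def2-TZVP//B3LYP-D3(BJ)/def2-SVP, in electronic energy in the gas phase, raises the barrier, counted from the reactant at its lowest located minimum, by 4.8 kcal/mol.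

Then the barriers themselves, in the same order of levels. The calculation starts from an 11.6 kcal/mol barrier in electronic energy above the reactant at its lowest located minimum at B3LYP-D3(BJ)/def2-SVP in the gas phase. Next stands a 14.1 kcal/mol barrier in electronic energy above the reactant at its lowest located minimum at B3LYP/def2-SVP//B3LYP-D3(BJ)/def2-SVP in the gas phase. After that comes a 14.8 kcal/mol barrier in electronic energy above the reactant at its lowest located minimum at ωB97X-D/def2-SVP//B3LYP-D3(BJ)/def2-SVP in the gas phase. The series closes with a 16.4 kcal/mol barrier in electronic energy above the reactant at its lowest located minimum at M06-2X/def2-TZVP//B3LYP-D3(BJ)/def2-SVP in the gas phase.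

Now the other end of the step, the closed ring. The calculation yields a -14.6 kcal/mol reaction energy in electronic energy between the reactant and the product, each at its lowest located minimum at B3LYP-D3(BJ)/def2-SVP in the gas phase. Beside it stands a -12.8 kcal/mol reaction energy in electronic energy between the reactant and the product, each at its lowest located minimum at B3LYP/def2-SVP//B3LYP-D3(BJ)/def2-SVP in the gas phase. The next level in the order gives a -19.6 kcal/mol reaction energy in electronic energy between the reactant and the product, each at its lowest located minimum at ωB97X-D/def2-SVP//B3LYP-D3(BJ)/def2-SVP in the gas phase. The closing entry is a -14.6 kcal/mol reaction energy in electronic energy between the reactant and the product, each at its lowest located minimum at M06-2X/def2-TZVP//B3LYP-D3(BJ)/def2-SVP in the gas phase.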